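On seeing `N=C1O[CH2:9][CH2:2][O:4]1` and `[H]/N=C(\O[CH3:9])[O+:4]=[CH-:2]`, the forecaster thought of a ring opening coupled to a shift of hydrogen between neighbouring carbons. The drawn structures show a ring of five atoms in which C2 and C9 are joined to each other and each to one ring oxygen. C2-C9 breaks, C2-H2 breaks and C9-H2 forms, so that the ring opens. C9 ends as the carbon of a methyl group on its oxygen. C2 keeps one hydrogen and its link to O4, and the drawing gives it a formal negative charge beside a formal positive charge on O4. The three reacting atoms C2, H2 and C9 form a ring of three atoms at the transition state.

The forecaster reasoned that nothing in the reactant prepares this change. It reasoned that an ordinary saturated bond between two carbons would have to part in the same event in which the hydrogen moves. The forecaster pictured the product as a divalent carbon supported only by the lone pair of the neighbouring oxygen. The imine group was thought to be a spectator that would do little for the barrier. The forecaster concluded that the product should lie high above the reactant, and it expected the climb to the saddle point to be correspondingly costly. From the same argument the forecaster inferred that the transition state should look like the product. It expected the hydrogen to be past the midpoint of its transfer, with the old bond to C2 stretched further than the new bond to C9.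

The geometry comes before the energies. In the reactant the calculation gives a C2-H2 distance of 1.10 Å at the reactant end of the path and a C2-C9 distance of 1.53 Å. At the saddle point it gives 1.28 Å for C9-H2 and 1.33 Å for C2-H2 and 2.25 Å for C2-C9 at the transition state. For the two bonds to the migrating hydrogen, C9-H2 at the transition state, 1.28 Å, is shorter than C2-H2, 1.33 Å. How far each bond has changed is a question for the bond orders; the charges are IAO charges and the bond orders are of Wiberg's kind, in the IAO basis, at B3LYP-D3(BJ)/def2-SVP. By that count C9-H2 stands at 51% of its change in bond order at the transition state, and C2-H2 stands at 53% of its change in bond order. For the bond between the carbons, C2-C9 stands at 60% of its change in bond order. Over the set, on average the three forming and breaking bonds stand at 55% of their change in bond order. The calculation also gives a synchronicity of 0.95 at the transition state, and the path runs in one stage. The link from C2 to its oxygen shows an O4-C2 bond order of 1.17 at the transition state. The charges at the saddle point include a charge of -0.16 e on C2 and a charge of -0.12 e on C9.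

The question of height remains. As for the convention, what follows is electronic energy at ωB97M-V/def2-TZVP on geometries from B3LYP-D3(BJ)/def2-SVP in the gas phase wherever nothing else is named, with each barrier counted from the minimum at the reactant end of the path. The calculation gives a barrier of 96.0 kcal/mol in electronic energy above the minimum at the reactant end of the path at ωB97M-V/def2-TZVP//B3LYP-D3(BJ)/def2-SVP in the gas phase. For the open-chain product it gives a reaction energy of 77.7 kcal/mol in electronic energy between the minima at the two ends of the path at ωB97M-V/def2-TZVP//B3LYP-D3(BJ)/def2-SVP in the gas phase. Across the three functionals, the same saddle point gives a barrier in electronic energy above the minimum at the reactant end of the path in the gas phase of 93.0 kcal/mol at B3LYP-D3(BJ)/def2-SVP, 96.4 kcal/mol at M06-2X/def2-TZVP and 96.0 kcal/mol at ωB97M-V/def2-TZVP.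

The guesses can now be taken one at a time. On the forming bond to hydrogen, the blind forecast of 1.25 Å for C9-H2 at the transition state came out 0.03 Å too short, which counts as a hit. On the breaking bond to hydrogen, the forecast of 1.45 Å for C2-H2 came out 0.12 Å too long, which counts as a hit. On the place of the saddle point along the path, the blind forecast that the transition state would be late does not hold: this is a central transition state. On the height, the blind forecast of 85.0 kcal/mol for the barrier in electronic energy above the minimum at the reactant end of the path at ωB97M-V/def2-TZVP//B3LYP-D3(BJ)/def2-SVP in the gas phase came out 11.0 kcal/mol too low.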